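Bonds to make in `C[N-:9][N+:2]#[C:6]C(F)(F)F.CC[C:8]#[CH:1]>>CC[c:8]1[c:6](C(F)(F)F)[n:2][n:9](C)[cH:1]1`: C6-C8 and N9-C1, with none to break outright. The step drawn here, read from left to right, is a 1,3-dipolar cycloaddition of a nitrile imine to an alkyne.

One reactant is `C[N-:9][N+:2]#[C:6]C(F)(F)F`, an open chain. N9 carries a methyl group and the formal negative charge. N2 carries the formal positive charge, with N9 on one side and C6 on the other, and C6-N2 is drawn as a triple bond. C6 also carries the trifluoromethyl group. The other reactant is `[CH:1]#[C:8]CC`, a terminal alkyne: C1 is the alkyne carbon with the hydrogen, C8 is the alkyne carbon with the ethyl group, and C8-C1 is the triple bond between them.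

The product is a single neutral molecule, the pyrazole `CC[c:8]1[cH:1][n:9](C)[n:2][c:6]1C(F)(F)F`. Its ring has five atoms, running C1, C8, C6, N2, N9 and back to C1. The new bonds join the carbon bearing the trifluoromethyl group to the carbon bearing the ethyl group, and the nitrogen bearing the methyl group to the carbon bearing the hydrogen. The two triple bonds of the reactants are ring bonds on the product side, and the product has no triple bond and no formal charges.

The geometries come from B3LYP-D3(BJ)/def2-SVP and stay the same at both levels; reaction energies are differences between the separate, relaxed molecules of the two sides; all energies are electronic energies in the gas phase. The reaction energy of this step is -109.4 kcal/mol at B3LYP/def2-SVP, -116.2 kcal/mol at B3LYP-D3(BJ)/def2-SVP, a shift of -6.8 kcal/mol. Among the 384 steps counted for this class, the shift has a median of -7.7 kcal/mol, eight of ten from -9.7 kcal/mol to -5.3 kcal/mol; among those counted, this step lies inside that span. With a further step of this class in hand, the class's rule gives its reaction energy at B3LYP-D3(BJ)/def2-SVP as the one at B3LYP/def2-SVP less 7.7 kcal/mol, usually to within 2.4 kcal/mol, as far as that span reaches from the median; it is the shift's spread that the margin measures: how near either level comes to the true value is another matter. On this step: -109.4 kcal/mol less 7.7 kcal/mol gives -117.1 kcal/mol, where B3LYP-D3(BJ)/def2-SVP gives -116.2 kcal/mol; the difference, 0.9 kcal/mol, is inside the margin.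

How often such an estimate holds was counted on some computed cases of the class; for further cases it may hold less often.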